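`O=[C:7]1[CH2:6][C@H:1](c2ccc(Br)cc2)[O:2]1>>O=[C:7]=[O:2].Brc1ccc([CH:1]=[CH2:6])cc1`

`O=[C:7]1[CH2:6][C@H:1](c2ccncc2)[O:2]1>>O=[C:7]=[O:2].c1cc([CH:1]=[CH2:6])ccn1`

Read from left to right, both reactions drawn here are of one class: each is a loss of carbon dioxide from a beta-lactone ([2+2] cycloreversion to an alkene).

Both the 4-bromophenyl member and the 4-pyridyl member start from the same four-membered lactone ring, a cyclic ester with its carbonyl carbon inside the ring. The atoms run C1, O2, C7, C6 and back to C1: C1 is a ring carbon carrying one hydrogen and the aryl group, O2 is the ring oxygen, C7 is the carbonyl carbon with its exocyclic oxygen, and C6 is a methylene carbon. The reaction opens the ring at two opposite sides: C6-C7 breaks and C1-O2 breaks. Of the other two ring bonds, C6-C1 rises to a double bond and O2-C7 rises to a double bond. The products in both reactions are carbon dioxide, made of C7, O2 and the carbonyl oxygen, and an alkene with C1 and C6 as its vinyl unit. The one group that differs sits directly on C1, a reacting atom at one end of the breaking bond to O2. In the 4-bromophenyl member it is a benzene ring with bromine on the carbon opposite the attachment to C1; in the 4-pyridyl member it is a pyridine ring with its nitrogen at that opposite position. This ring stays attached to C1 in the alkene product.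

The level and the medium stay the same throughout: B3LYP-D3(BJ)/def2-SVP, in the gas phase; a gap is called only where it is larger than 1.0 kcal/mol; for either member a barrier is the height above the reactant at its lowest located minimum; the geometries come from B3LYP-D3(BJ)/def2-SVP for both kinds of energy, the harmonic frequencies from the same level; 298.15 K and 1 atm, ideal gas, are the conditions of the free energies. The 4-bromophenyl member comes to a barrier of 32.0 kcal/mol in electronic energy, the 4-pyridyl member to one of 35.2 kcal/mol: the 4-bromophenyl member has the lower barrier, by 3.2 kcal/mol. The barriers in free energy are 29.1 kcal/mol for the 4-bromophenyl member and 32.1 kcal/mol for the 4-pyridyl member; between the two lies a gap of 3.0 kcal/mol, the 4-bromophenyl member being the lower. The change from electronic energy to free energy moves the 4-bromophenyl member's barrier by -2.9 kcal/mol and the 4-pyridyl member's by -3.1 kcal/mol: the gap (the 4-pyridyl member's barrier less the 4-bromophenyl member's) goes from +3.2 kcal/mol to +3.0 kcal/mol and so moves by 0.2 kcal/mol. For the 196 pairs counted in this class, which 106 reactions make up, a barrier's move has a median size of 3.1 kcal/mol, a gap's move one of 0.3 kcal/mol, and eight of ten gaps move by no more than 0.7 kcal/mol; the order that is called in electronic energy, in 151 pairs, stands in free energy in 142, is turned round in none and is too close to call in 9; the count takes in this pair too. When a further pair of the class is taken up, the gap in free energy is estimated as the gap in electronic energy, plus or minus 0.7 kcal/mol in eight cases of ten; a barrier by itself moves by 3.1 kcal/mol in the median, at least twice as far as a gap (0.3 kcal/mol); how true the harmonic treatment is lies outside these numbers. For this pair the gap's move is 0.2 kcal/mol: within the 0.7 kcal/mol that covers eight cases of ten; and the order stands: the lower barrier is the 4-bromophenyl member's in electronic energy and in free energy.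

How often such an estimate holds was counted on some computed cases of the class; for further cases it may hold less often.

Outside that comparison, on the same geometries, the more reliable ωB97M-V/def2-TZVP gives electronic barriers of 39.2 kcal/mol for the 4-bromophenyl member and 42.0 kcal/mol for the 4-pyridyl member.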